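Two bonds have to be made in `C[CH:4]=[C:7]=O.c1csc([CH:5]=[O:2])c1>>C[C@@H:4]1[C:7](=O)[O:2][C@H:5]1c1cccs1`: C4-C5 and C7-O2. Neither partner loses a bond outright, and what gives way is bond order: C4-C7 drops to a single bond and C5-O2 drops to a single bond. The ketene `C[CH:4]=[C:7]=O` supplies a cumulated chain that runs from C4, which carries the methyl group and one hydrogen, through C7 to a terminal oxygen without a label. That oxygen stays on C7 as a carbonyl oxygen in the product. The aldehyde `[O:2]=[CH:5]c1cccs1` supplies C5 and O2: C5 bears one hydrogen, is doubly bonded to O2 and is attached to the thiophene ring at the carbon next to sulfur. That ring keeps its five atoms, and none of its bonds stands among those that change. Each partner thus offers two adjacent atoms to the new connectivity. Read round the product `C[C@@H:4]1[C:7](=O)[O:2][C@H:5]1c1cccs1`, C4 is joined to C7, C7 to O2, O2 to C5 and C5 to C4, so a ring of four atoms closes. With its carbonyl group at C7 and its ring oxygen O2, this ring is a beta-lactone. C5 now carries O2 by a single bond, along with the thienyl group, its hydrogen and C4. C4 carries C5, C7, the methyl group and its hydrogen. Both carbons are drawn as stereocentres, and neither was one in the partners as drawn. Every atom of the two partners reappears in the product, no hydrogen changes its place, and no formal charge stands on any of the three structures.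

Energies are electronic, at B3LYP-D3(BJ)/def2-SVP; the barrier is counted from the complex of the two partners; each number in a solvent rests on single points at the gas-phase geometries and is set against the gas phase; 0.5 kcal/mol or less counts as about the same. The calculation assigns this step a barrier of 20.3 kcal/mol in the gas phase. The conductor-like model lowers the barrier by 3.9 kcal/mol in acetonitrile and lowers it by 1.9 kcal/mol in toluene. SMD lowers the barrier by 3.9 kcal/mol in acetonitrile and lowers it by 1.9 kcal/mol in toluene. Which of the two continuum models is used, the conductor-like one or SMD, moves the barrier by no more than 0.5 kcal/mol for either solvent. Charges are IAO charges. The labelled atoms are, as drawn, C4 and C7 of the ketene and C5 and O2 of the aldehyde, the atoms at which C4-C5 and C7-O2 form while C4-C7 and C5-O2 each drop to a single bond. At the transition state the labelled atoms bear 0.23 e less charge, signs aside, than at the reactant end of the path. In every 100 steps computed alike whose labelled atoms bear over 0.10 e less charge, signs aside, at the transition state, acetonitrile in the conductor-like model lowers the barrier in 31, raises it in 33 and leaves it about the same in 36: this step belongs to the 31 with the lower barrier; in SMD acetonitrile lowers this step's barrier.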